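Two bonds have to be made in `N#CC[C:9]#[N+:5][S-:6].COC[C:2](c1ncco1)=[O:1]>>COC[C@:2]1(c2ncco2)[C:9](CC#N)=[N:5][S:6][O:1]1`: C9-C2 and S6-O1. C2-O1 drops to a single bond, and C9-N5, triple on the left, stands double on the right. C9 bears a cyanomethyl group, N5 carries the formal positive charge and S6 the negative one. C2 is a carbonyl carbon with a methoxymethyl group and an oxazole ring on it. The product `COC[C@@:2]1(c2ncco2)[O:1][S:6][N:5]=[C:9]1CC#N` holds a new five-membered ring. That ring runs C2, C9, N5, S6, O1 and back to C2.

The step drawn here, read from left to right, is a 1,3-dipolar cycloaddition of a nitrile sulfide to a carbonyl group. This way round is computed here as a rival to the other one; whether partners of these two kinds take it in an experiment is not said here.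

What has to be known before anyone quotes a barrier for this step? How high does the saddle point lie? From which starting point is that height counted? Which level of theory stands behind the figure, and what becomes of it when the level changes?

A number needs its terms: the level is ωB97M-V/def2-TZVP//B3LYP-D3(BJ)/def2-SVP in the gas phase and the energies are given in electronic energy, unless something else is named; a barrier is counted from the separated molecules. For the saddle point of this step the calculation finds a 9.8 kcal/mol barrier in electronic energy above the separated molecules at ωB97M-V/def2-TZVP//B3LYP-D3(BJ)/def2-SVP in the gas phase.

Yet the two partners also form a complex at the reactant end of the path. What is the count from there? The same saddle point carries a 21.1 kcal/mol barrier in electronic energy above the complex of the two partners at ωB97M-V/def2-TZVP//B3LYP-D3(BJ)/def2-SVP in the gas phase.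

How far apart do the two zeros lie on the level of the geometries themselves? Counted from the complex of the two partners the barrier in electronic energy at B3LYP-D3(BJ)/def2-SVP in the gas phase is 14.9 kcal/mol higher than counted from the separated molecules. One caution: in a basis of this size each partner borrows the other's basis functions once the two are close, which lowers the complex and the transition state by a few kcal/mol against the separated molecules (basis-set superposition).

That leaves the level. A sceptic now asks what the same structures give when only the method behind the energy changes. On the geometries optimised at B3LYP-D3(BJ)/def2-SVP, the saddle point's and those of the minima on both sides, the barrier in electronic energy above the separated molecules in the gas phase comes to 5.1 kcal/mol at B3LYP-D3(BJ)/def2-SVP, 10.5 kcal/mol at M06-2X/6-31G(d), 11.5 kcal/mol at ωB97X-D/6-311+G(d,p) and 9.8 kcal/mol at ωB97M-V/def2-TZVP.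

How large is each shift against the level that made the geometries? Going from B3LYP-D3(BJ)/def2-SVP to M06-2X/6-31G(d)//B3LYP-D3(BJ)/def2-SVP, in electronic energy in the gas phase, raises the barrier, counted from the separated molecules, by 5.4 kcal/mol. Likewise, going from B3LYP-D3(BJ)/def2-SVP to ωB97X-D/6-311+G(d,p)//B3LYP-D3(BJ)/def2-SVP, in electronic energy in the gas phase, raises the barrier, counted from the separated molecules, by 6.4 kcal/mol.

Where does the step lead? The step shows a reaction energy in electronic energy between the minima at the two ends of the path at ωB97M-V/def2-TZVP//B3LYP-D3(BJ)/def2-SVP in the gas phase that comes to -20.9 kcal/mol. The path has a reaction energy in electronic energy between the minima at the two ends of the path at B3LYP-D3(BJ)/def2-SVP in the gas phase that comes to -6.5 kcal/mol.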